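`C=C(C)[C:4]1([C:8](=C)C)[O:2][CH:1]1N`

Start with what sits where. C1 carries an amino group and one hydrogen. C4 carries two isopropenyl groups, each joined through its substituted alkene carbon, and C8 is that carbon in one of them. O2 bridges C1 and C4, so C1, O2 and C4 make up a three-membered ring. C4 therefore starts with four single bonds: to C1, to O2, to C8 and to the other isopropenyl group.

The step as drawn: `C=C(C)[C:4]1([C:8](=C)C)[O:2][CH:1]1N>>C=C(C)[C:4](=[O:2])[CH:1](N)[C:8](=C)C`.

Comparing the two sides, C1-O2 breaks, C4-C8 breaks, C1-C8 forms, and C4-O2 rises to a double bond. The ring is gone on the right-hand side. C1 now holds the amino group, its hydrogen and the isopropenyl group that came from C4. C4 keeps the other isopropenyl group and the carbonyl oxygen. Neither alkene changes as drawn, and no hydrogen changes its atom.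

From the structures alone, the forecaster reasoned that the amino group would set the direction. Heterolysis of C1-O2 should place positive character on C1, where the nitrogen lone pair could stabilise it. The oxygen left on C4 should then push C4-C8 off toward that centre. The migrating group was thought to bridge the two carbons through its pi system. The forecaster argued that breaking C1-O2 would cost real energy with no acid to assist the oxygen.

The forecaster pictured a path in two stages. C1-O2 would lengthen and largely break to give a cation stabilised by the amino group. The isopropenyl group would swing over only then. In that second event C8 would bridge C1 and C4, with C4-C8 breaking and C1-C8 forming together. The forecaster reasoned that the saddle would sit at the migration, so the transition state should lie late.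

Now the path itself. Barriers are counted from the minimum at the reactant end of the path; unless something else is named they are given in electronic energy, in the gas phase, at B3LYP-D3(BJ)/def2-SVP. The bond orders are of Wiberg's kind, in the IAO basis.

Three distances carry the story: C1-O2 across the ring, C4-C8 for the group leaving C4, and C1-C8 for the group arriving at C1. How do they stand on the climb toward the saddle? At 51% of the stretch of the path in which the bonds change the electronic energy at B3LYP-D3(BJ)/def2-SVP in the gas phase is 40.0 kcal/mol above the minimum at the reactant end of the path, with C1-C8 at 2.28 Å (bond order 0.08), C4-C8 at 1.60 Å (0.83), C1-O2 at 2.29 Å (0.22).

Next question: where on the stretch is the top? The transition state lies at 56% of the stretch of the path in which the bonds change. And how high is it? The climb comes out as a barrier of 40.6 kcal/mol in electronic energy above the minimum at the reactant end of the path at B3LYP-D3(BJ)/def2-SVP in the gas phase. Beside it stands a barrier of 43.2 kcal/mol in electronic energy above the minimum at the reactant end of the path at ωB97M-V/def2-TZVP//B3LYP-D3(BJ)/def2-SVP in the gas phase.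

For the height, the blind forecast of 27.0 kcal/mol for the barrier in electronic energy above the minimum at the reactant end of the path at B3LYP-D3(BJ)/def2-SVP in the gas phase lies 13.6 kcal/mol under the calculated value. Its place on the path comes next: the blind forecast that the transition state would be late does not hold: judged by how far the bond changes have come, the transition state is early. The forecast that the path would run in two stages does not hold: the path has a single stage.

At the saddle, the ring bond can be set beside each of the other two. C1-O2 is further along than C1-C8 at the transition state, and at the transition state, C4-C8 is less advanced than C1-O2. What about the sequence over the whole path? Along the path C1-O2 changes before C1-C8, and along the path C4-C8 lags behind C1-O2. Bond by bond, C1-O2 is half changed at 24% of the stretch of the path in which the bonds change, C4-C8 is half changed at 70% of that stretch, and C1-C8 is half changed at 78% of that stretch.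

That leaves the pair of bonds at C8. The blind forecast that the two bonds would change together along the path has the numbers leaning against it: they put C4-C8 ahead of C1-C8, though not by enough on every measure for a firm call.

Past the saddle, look at C8 again, now between C1 and C4, and at the carbon-oxygen distance across the old ring. At 99% of the stretch of the path in which the bonds change the electronic energy at B3LYP-D3(BJ)/def2-SVP in the gas phase is 0.0 kcal/mol above the minimum at the reactant end of the path, with C1-C8 at 1.66 Å (bond order 0.87), C4-C8 at 2.19 Å (0.08), C1-O2 at 2.35 Å (0.07). The point at 99% of that stretch is not the path's end: its energy stands 14.4 kcal/mol above the minimum at the product end of the path. The step comes with a reaction energy of -14.4 kcal/mol in electronic energy between the minima at the two ends of the path at B3LYP-D3(BJ)/def2-SVP in the gas phase.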